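`[CH:9]#[N+:5][NH-:2].C/[CH:7]=[CH:6]/C`

Two bonds have to be made: C9-C7 forms and N2-C6 forms. They join `[CH:9]#[N+:5][NH-:2]`, whose three heavy atoms C9, N5 and N2 stand in a row, to the two central carbons of `C/[CH:7]=[CH:6]/C`. No bond breaks outright. C9-N5, drawn triple in the reactant, is a double bond in the product. C7-C6 drops to a single bond. The product `C[C@@H:7]1[CH:9]=[N:5][NH:2][C@H:6]1C` is a ring of five atoms, with one methyl group on C7 and one on C6.

What do the reacting atoms look like at the saddle point? They form a ring of five atoms: C9, N5, N2, C6 and C7.

How high is this saddle point? A height needs a convention, and here it is: what follows is electronic energy at ωB97M-V/def2-TZVP on geometries from B3LYP-D3(BJ)/def2-SVP in the gas phase wherever nothing else is named, with each barrier counted from the separated molecules. Under that convention the climb to the saddle point is a barrier in electronic energy above the separated molecules at ωB97M-V/def2-TZVP//B3LYP-D3(BJ)/def2-SVP in the gas phase that comes to 9.9 kcal/mol.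

From where else can the climb be counted? The two molecules can meet and stay side by side ahead of the ring closure, and that is a starting point of its own. For the same saddle point the calculation finds a barrier in electronic energy above the complex of the two partners at ωB97M-V/def2-TZVP//B3LYP-D3(BJ)/def2-SVP in the gas phase that comes to 13.8 kcal/mol.

How far apart do the two zeros lie at the level of the geometries? There, counted from the complex of the two partners the barrier in electronic energy at B3LYP-D3(BJ)/def2-SVP in the gas phase is 5.3 kcal/mol higher than counted from the separated molecules. One caution: in a basis of this size each partner borrows the other's basis functions once the two are close, which lowers the complex and the transition state by a few kcal/mol against the separated molecules (basis-set superposition).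

What do other levels make of the same structures? Nothing is optimised again, and with the saddle point and the minima on both sides kept as optimised at B3LYP-D3(BJ)/def2-SVP, the barrier in electronic energy above the separated molecules in the gas phase comes to 6.6 kcal/mol at B3LYP-D3(BJ)/def2-SVP, 5.5 kcal/mol at B3LYP-D3(BJ)/6-31G(d), 6.2 kcal/mol at PBE0-D3(BJ)/def2-SVP, 7.7 kcal/mol at PBE0-D3(BJ)/def2-TZVP and 9.9 kcal/mol at ωB97M-V/def2-TZVP.

How does each of these stand against the geometry's own level? With the other double-zeta basis, in electronic energy in the gas phase, the change from B3LYP-D3(BJ)/def2-SVP to B3LYP-D3(BJ)/6-31G(d)//B3LYP-D3(BJ)/def2-SVP lowers the barrier, counted from the separated molecules, by 1.1 kcal/mol. With the other functional, in electronic energy in the gas phase, the change from B3LYP-D3(BJ)/def2-SVP to PBE0-D3(BJ)/def2-SVP//B3LYP-D3(BJ)/def2-SVP moves the barrier, counted from the separated molecules, by 0.4 kcal/mol, which counts as about the same. With that functional and the triple-zeta basis, in electronic energy in the gas phase, the change from B3LYP-D3(BJ)/def2-SVP to PBE0-D3(BJ)/def2-TZVP//B3LYP-D3(BJ)/def2-SVP raises the barrier, counted from the separated molecules, by 1.1 kcal/mol.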